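`N[C:5]1([NH2:1])C[CH2:7]1.[O:4]=[CH2:9]`

Notes to self, one step, two partners. Read the drawn groups first. C5 is a carbon of a three-membered ring and carries two amino groups, and one of those is the N1 group with its hydrogen H1. C7 is the ring methylene bonded directly to C5, and the third ring carbon is an unlabelled methylene. The other molecule is formaldehyde, with O4 doubly bonded to C9. The whole step as drawn: `N[C:5]1([NH2:1])C[CH2:7]1.[O:4]=[CH2:9]>>[H]/[N:1]=[C:5](/N)C[CH2:7][O:4][CH3:9]`.

Now the bookkeeping. Two bonds form, C9-H1 and C7-O4. Two bonds break, N1-H1 and C7-C5, and C7-C5 is the bond that opens the three-membered ring. C5-N1 rises to a double bond, and C9-O4 drops to a single bond. On the right-hand side C5 bears the double bond to N1, the amino group and a chain of two methylene carbons ending at O4. H1 ends up on C9, which becomes a methyl carbon, and O4 links C7 to C9. At the transition state the reacting atoms form a ring of six atoms: H1, N1, C5, C7, O4 and C9.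

From the structures alone, what would one expect? The forecaster reasoned that the amino groups on C5 would help stretch C7-C5. It argued that their lone pairs would push density into the growing carbon-nitrogen double bond and support positive character at C5. It expected that to let O4 settle onto C7. It thought that nitrogen to carbonyl carbon would be an unnatural direction for a hydrogen to take. The forecaster argued that N1-H1 would not be hydridic and that C9 would be the electrophilic end of the carbonyl. It expected this mismatch to show in the barrier. The forecaster expected C7-C5 to change ahead of N1-H1. It judged that the transition state would be central, since bond breaking would be ahead of bond making. It pictured one stage along the path, with no intermediate on the way.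

Now the path itself. Barriers are counted from the complex of the two partners; unless something else is named they are given in electronic energy, in the gas phase, at B3LYP-D3(BJ)/def2-SVP. By bond order is meant the Wiberg bond order in the IAO basis.

Four bonds to keep an eye on going up: the two new contacts C9-H1 and C7-O4, then N1-H1 and C7-C5. How do they stand at the midpoint? At 50% of the stretch of the path in which the bonds change the electronic energy at B3LYP-D3(BJ)/def2-SVP in the gas phase is 49.3 kcal/mol above the complex of the two partners, with C9-H1 at 1.66 Å (bond order 0.17), C7-O4 at 2.18 Å (0.28), N1-H1 at 1.09 Å (0.72), C7-C5 at 2.20 Å (0.34).

Do the bonds change together or one after the other? C7-C5 reaches half of its change at 33% of the stretch of the path in which the bonds change, and N1-H1 reaches half of its change at 58% of that stretch. Along the path C7-C5 changes before C7-O4, and along the path C7-C5 changes before C9-H1. Turning to the sequence of the two breaking bonds, the blind forecast that C7-C5 would change before N1-H1 along the path holds: along the path N1-H1 lags behind C7-C5. The forecast that the path would run in one stage holds: along the path the bonds change in one stage.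

Where does the transition state lie? The transition state comes at 57% of the stretch of the path in which the bonds change. For the two forming bonds, at the transition state, C7-O4 and C9-H1 are about equally far along. On the place of this point among the bond changes, the blind forecast that the transition state would be central holds: judged by how far the bond changes have come, the transition state is central.

How high is it? The calculation gives a 52.3 kcal/mol barrier in electronic energy above the complex of the two partners at B3LYP-D3(BJ)/def2-SVP in the gas phase. Beside it stands a 66.7 kcal/mol barrier in electronic energy above the complex of the two partners at ωB97M-V/def2-TZVP//B3LYP-D3(BJ)/def2-SVP in the gas phase. The blind forecast of 44.0 kcal/mol for the barrier in electronic energy above the complex of the two partners at B3LYP-D3(BJ)/def2-SVP in the gas phase lies 8.3 kcal/mol under the calculated value.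

Beyond the saddle point, the two bonds to H1 and the bond C7-O4 are the ones to look at. At 75% of the stretch of the path in which the bonds change the electronic energy at B3LYP-D3(BJ)/def2-SVP in the gas phase is 36.5 kcal/mol above the complex of the two partners, with C9-H1 at 1.11 Å (bond order 0.82), C7-O4 at 1.98 Å (0.75), N1-H1 at 1.68 Å (0.11), C7-C5 at 2.28 Å (0.06). At 75% of that stretch the path is not yet at its end: the energy there lies 69.1 kcal/mol above the minimum at the product end of the path. The calculation finds a reaction energy in electronic energy between the minima at the two ends of the path at B3LYP-D3(BJ)/def2-SVP in the gas phase that comes to -32.6 kcal/mol.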